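What did the forecaster have at the first look? Only the structures: `C/[N+:3]([CH2-:5])=[CH:9]/C.C/[CH:4]=[CH:8]\CC#N>>C[N:3]1[CH2:5][C@@H:4](C)[C@@H:8](CC#N)[C@@H:9]1C`. The step drawn here, read from left to right, is a 1,3-dipolar cycloaddition of an azomethine ylide to an alkene. Partner A is `[CH2-:5]/[N+:3](C)=[CH:9]\C`, which bears N3, C5 and C9, and partner B is `C/[CH:4]=[CH:8]\CC#N`, which bears C4 and C8.

Two new bonds, C5-C4 and C9-C8, close a ring of five atoms: N3, C5, C4, C8 and C9. Three things have to be known before this step can be called understood. How far have the atoms of the new bonds come at the saddle point, how far along is that point as a whole, and how high does it stand?

Start with what the drawing offers. In partner B a methylene stands between C8 and the cyano group. The forecaster reasoned that this methylene would insulate the double bond from the cyano group. The forecaster concluded that the alkene would behave as an unactivated dialkyl alkene and that the cycloaddition should be demanding. The forecaster argued that a barrier counted from the complex of the two partners would already have paid part of the entropy cost. The forecaster assumed a weak electronic bias between two partners that are neutral overall. The transition state would then sit near the middle of the path, central and neither early nor late.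

Now the ends of the two new bonds. C5 is a bare methylene end, and C4 carries a methyl group. C9 bears a methyl group, and C8 bears the cyanomethyl group. The forecaster pictured C5 as the most nucleophilic carbon of the dipole. The forecaster inferred that C5-C4 would be the shorter bond at the transition state and that C9-C8 would stay longer.

What, then, are the distances? The optimised structure has a C9-C8 distance of 2.49 Å at the transition state. The forecast of 2.38 Å for C9-C8 proved 0.11 Å too short, which counts as a hit. For the other new bond, the calculation finds a C5-C4 distance of 2.41 Å. The forecast of 2.22 Å for C5-C4 proved 0.19 Å too short. For scale, the finished ring has a C9-C8 distance of 1.56 Å at the product end of the path and a C5-C4 distance of 1.53 Å.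

A distance alone leaves open how much bonding exists at that point, and a second measure is needed. Bond orders are Wiberg bond orders in the IAO basis and charges are IAO charges, at B3LYP-D3(BJ)/def2-SVP. The saddle point carries a C9-C8 bond order of 0.25 at the transition state and a C5-C4 bond order of 0.29. C9-C8 has made 24% of its change in bond order, and C5-C4 has made 27% of its change in bond order. Set side by side, C5-C4 and C9-C8 are about equally far along at the transition state.

Now the transition state as a whole. On average the two forming bonds stand at 26% of their change in bond order at the transition state. The blind forecast that the transition state would be central does not hold: the transition state is early. Does the path pause anywhere on its way? The path has a single stage. And what of the bonds inside the two partners? The same structure holds a C9-N3 bond order of 1.32 at the transition state, a C5-N3 bond order of 1.31 and a C8-C4 bond order of 1.61.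

That leaves orbitals, charge and energy. The setting, unless another is named: free energy (low modes after Grimme, 1 M), ωB97M-V/def2-TZVP//B3LYP-D3(BJ)/def2-SVP, the gas phase, with a barrier measured from the complex of the two partners. This step's numbers are for its endo transition state. Which frontier pairing has the narrow gap? The gap from the HOMO of partner A to the LUMO of partner B at B3LYP-D3(BJ)/def2-SVP, 3.9 eV, is smaller than the gap from the HOMO of partner B to the LUMO of partner A at B3LYP-D3(BJ)/def2-SVP, 7.6 eV. Has charge moved by the time the saddle point is reached? Partner A has given up 0.17 e of charge at the transition state, and partner B has taken up 0.17 e of charge at the transition state. At the methylene end, the reactant end of the path has a charge of -0.43 e on C5 at the reactant end of the path, and the saddle point has a charge of -0.30 e on C5 at the transition state.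

How much energy does the whole step release? The calculation puts it at a -58.1 kcal/mol reaction energy at ωB97M-V/def2-TZVP//B3LYP-D3(BJ)/def2-SVP in the gas phase, in free energy (low modes after Grimme, 1 M), between the minima at the two ends of the path. And how high is the climb to the saddle point, the last of the three questions? Computed, it comes out as an 11.3 kcal/mol barrier at ωB97M-V/def2-TZVP//B3LYP-D3(BJ)/def2-SVP in the gas phase, in free energy (low modes after Grimme, 1 M), above the complex of the two partners. The blind forecast of 21.0 kcal/mol for the barrier in free energy (low modes after Grimme, 1 M) above the complex of the two partners at ωB97M-V/def2-TZVP//B3LYP-D3(BJ)/def2-SVP in the gas phase proved 9.7 kcal/mol too high.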